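`C=[C:1]([N:6](CN)[NH2:8])[CH2:9]O`

Two bonds have to break and one has to form. C9-C1 breaks, N8-H8 breaks, and C9-H8 forms. That is what the drawn reaction asks for: `C=[C:1]([N:6](CN)[NH2:8])[CH2:9]O>>[H]/[N:8]=[N+:6](\CN)[C-:1]=C.O[CH3:9]`.

Look at the starting material, `C=[C:1]([N:6](CN)[NH2:8])[CH2:9]O`. C1 is the inner carbon of a terminal alkene. It carries the hydroxymethyl carbon C9 on one side and the nitrogen N6 on the other. N6 bears an aminomethyl group and the terminal nitrogen N8, and H8 is one of the hydrogens on N8. The hydrogen has to travel from N8 to C9, and C9 has to let go of C1 in the same step. What leaves is methanol, `O[CH3:9]`. What stays is `[H]/[N:8]=[N+:6](\CN)[C-:1]=C`, drawn with a positive charge on N6, a negative charge on C1 and a double bond between the two nitrogens where the reactant had a single one.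

The reacting atoms are H8, N8, N6, C1 and C9. At the saddle point the reacting atoms form a ring of five.

A chemist reading this wants to know the cost of the step. How high is the barrier? And how much does that number move when the same structures are handed to another level? Before any energy, the convention: the level is B3LYP-D3(BJ)/def2-SVP in the gas phase and the energies are given in electronic energy, unless something else is named; a barrier is counted from the minimum at the reactant end of the path. The saddle point and the minima on both sides were optimised there, and every other level is a single point on those structures.

The shifts come before the barriers. One version of the question concerns the dispersion term alone, and at B3LYP-D3(BJ)/def2-SVP, in electronic energy, the D3(BJ) dispersion term moves the barrier, counted from the minimum at the reactant end of the path, by 0.5 kcal/mol, which counts as about the same. Next comes a change of level on the kept structures: going from B3LYP-D3(BJ)/def2-SVP to M06-2X/def2-TZVP//B3LYP-D3(BJ)/def2-SVP, in electronic energy in the gas phase, raises the barrier, counted from the minimum at the reactant end of the path, by 6.7 kcal/mol. For the remaining level the calculation says that going from B3LYP-D3(BJ)/def2-SVP to ωB97M-V/def2-TZVP//B3LYP-D3(BJ)/def2-SVP, in electronic energy in the gas phase, raises the barrier, counted from the minimum at the reactant end of the path, by 6.8 kcal/mol.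

Now the barriers themselves, in the same order of levels. At the geometry's own level the calculation gives an 84.2 kcal/mol barrier in electronic energy above the minimum at the reactant end of the path at B3LYP-D3(BJ)/def2-SVP in the gas phase. With the dispersion term left out it gives an 83.8 kcal/mol barrier in electronic energy above the minimum at the reactant end of the path at B3LYP/def2-SVP//B3LYP-D3(BJ)/def2-SVP in the gas phase. The next single point gives a 90.9 kcal/mol barrier in electronic energy above the minimum at the reactant end of the path at M06-2X/def2-TZVP//B3LYP-D3(BJ)/def2-SVP in the gas phase. The remaining one gives a 91.0 kcal/mol barrier in electronic energy above the minimum at the reactant end of the path at ωB97M-V/def2-TZVP//B3LYP-D3(BJ)/def2-SVP in the gas phase.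

What about the two ends of the path, methanol and its charged partner against the starting hydrazine? Here the calculation starts with a reaction energy of 46.6 kcal/mol in electronic energy between the minima at the two ends of the path at B3LYP-D3(BJ)/def2-SVP in the gas phase. Leaving out the dispersion term gives a reaction energy of 44.8 kcal/mol in electronic energy between the minima at the two ends of the path at B3LYP/def2-SVP//B3LYP-D3(BJ)/def2-SVP in the gas phase. Then comes a reaction energy of 55.1 kcal/mol in electronic energy between the minima at the two ends of the path at M06-2X/def2-TZVP//B3LYP-D3(BJ)/def2-SVP in the gas phase. The list of levels closes with a reaction energy of 54.9 kcal/mol in electronic energy between the minima at the two ends of the path at ωB97M-V/def2-TZVP//B3LYP-D3(BJ)/def2-SVP in the gas phase.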